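Start with what hangs on the reacting atoms in `CO[C:6](=[O:5])[CH-:3][N+:9]#[C:8]c1cccc([N+](=O)[O-])c1>>CO[c:6]1[o:5][c:8](-c2cccc([N+](=O)[O-])c2)[n:9][cH:3]1`: a methyl ester stands at one end of the reacting chain, and a phenyl ring with a nitro group in the meta position stands at the other. As drawn, from left to right, this step is a ring closure of a C-acyl nitrile ylide to an oxazole.

On the left is an open chain. C6 is the ester carbon: it carries the methoxy group and has a double bond to O5. C6 is also joined to C3, a carbon with one hydrogen and the formal negative charge. C3 is joined to N9, which bears the formal positive charge and has a triple bond to C8. C8 carries the aryl ring, through the ring carbon meta to the nitro group.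

On the right is a molecule built around a five-membered ring of three carbons, one oxygen and one nitrogen. The one new bond is C8-O5, which links the carbonyl oxygen to the carbon at the other end of the chain and closes the ring. No bond is gone. C6-O5 drops to a single bond. C3-C6 rises to a double bond. C8-N9, a triple bond on the left, is drawn as a double bond on the right. In the product the methoxy group sits on ring carbon C6, next to O5, and the aryl ring sits on C8, between O5 and N9. C3 carries its hydrogen between N9 and C6, and neither C3 nor N9 bears a formal charge.

Reaction energies are differences between the reactant and the product, each at its lowest located minimum; the geometries come from B3LYP-D3(BJ)/def2-SVP and stay the same at both levels; electronic energies in the gas phase are used throughout. At B3LYP-D3(BJ)/def2-SVP this step's reaction energy is -24.6 kcal/mol; at B3LYP-D3(BJ)/def2-TZVP it is -22.0 kcal/mol; the shift is +2.6 kcal/mol. Within the class, over 54 counted steps, the same change of level shifts the reaction energy by +2.3 kcal/mol in the median, by +1.6 kcal/mol to +3.0 kcal/mol in eight of ten; this step is among those counted and lies inside that span. On a further step of the class, the class's rule gives that step's reaction energy at B3LYP-D3(BJ)/def2-TZVP as the one at B3LYP-D3(BJ)/def2-SVP plus 2.3 kcal/mol, usually to within 0.7 kcal/mol, as far as that span reaches from the median; the margin is on the shift between the two levels alone, not on how accurate either level is. For this step the rule yields -24.6 kcal/mol plus 2.3 kcal/mol, that is -22.3 kcal/mol, against -22.0 kcal/mol at B3LYP-D3(BJ)/def2-TZVP; the difference, 0.3 kcal/mol, is inside the margin; without the median shift the two values lie 2.6 kcal/mol apart.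

How often such an estimate holds was counted on some computed cases of the class; for further cases it may hold less often.

On the same geometries the more reliable ωB97M-V/def2-TZVP gives this step a reaction energy of -31.1 kcal/mol.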